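A methyl group on one molecule, a trifluoromethyl group on the other: `C[C:4]#[N+:5][O-:2].FC(F)(F)[N:1]=[CH2:7]>>C[C:4]1=[N:5][O:2][CH2:7][N:1]1C(F)(F)F`. As drawn, from left to right, this step is a 1,3-dipolar cycloaddition of a nitrile oxide to an imine. In `C[C:4]#[N+:5][O-:2]`, the methyl group is attached to C4, and C4 is joined by a triple bond to N5. N5 has a formal positive charge and carries O2, which has a formal negative charge. The two ends of this three-atom chain are C4 and O2. In `[CH2:7]=[N:1]C(F)(F)F`, N1 and C7 share a double bond. The trifluoromethyl group is attached to N1 through its carbon, and C7 is a methylene end with two hydrogens. Two bonds form: C4-N1 joins the carbon end of the chain to the imine nitrogen, and O2-C7 joins the oxygen end to the methylene carbon. N1-C7 drops to a single bond. C4-N5, a triple bond in the reactant, is a double bond in the product. In `C[C:4]1=[N:5][O:2][CH2:7][N:1]1C(F)(F)F`, the five ring atoms are C4, N5, O2, C7 and N1, and neither formal charge remains. N1 in this product has three single bonds, to C4, to C7 and to the carbon of the trifluoromethyl group. Barriers are heights above the separated molecules; every barrier here is an electronic energy at B3LYP-D3(BJ)/def2-SVP; nothing was optimised in a solvent model: the gas-phase geometries are kept, and the energy in such a model is computed on them as they are. The barrier of this step is 5.0 kcal/mol in the gas phase, 6.7 kcal/mol in a conductor-like polarizable continuum model of toluene: a change of +1.7 kcal/mol. With 73 steps of this class counted, the barrier shifts by a median of +1.1 kcal/mol, in eight of ten steps by +0.4 kcal/mol to +1.7 kcal/mol; this step belongs to those counted and lies at the upper edge of that span. If a further step of this class is in question, to get the barrier in the conductor-like model of toluene, add 1.1 kcal/mol to the one in the gas phase, the margin being 0.7 kcal/mol (so far does the span reach from its median); the margin is on the shift alone, not on how true the continuum model is; the margin of this class is larger than half of its median shift (0.7 kcal/mol against 1.1 kcal/mol): in eight of ten counted steps the barrier shifts the same way, by +0.4 kcal/mol at one end and +1.7 kcal/mol at the other. This step's barrier by the rule is 5.0 kcal/mol plus 1.1 kcal/mol, which is 6.1 kcal/mol, while the conductor-like model of toluene gives 6.7 kcal/mol, and that leaves 0.6 kcal/mol, inside the margin; the barrier in the gas phase, left as it is, lies 1.7 kcal/mol from the value computed in the conductor-like model of toluene.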